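A: Take the bonds that have to be made and broken in `O=C(C(F)(F)F)[C:9]1=[CH:2][CH2:8]C[CH2:5]1>>O=C(C(F)(F)F)[C:9]1=[CH:5]C[CH:8]=[CH:2]1.[H][H]`: H8-H5 forms, and H8-C8 and C5-H5 break.

B: Where do those two hydrogens stand in the reactant?

A: H8 is bonded to C8 and H5 to C5, and each of these carbons is a methylene of the five-membered ring.

B: Take me round that ring.

A: Going round it we meet C9, C2, C8, an unlabelled methylene carbon and C5, and C5 is bonded back to C9. C9 carries the trifluoroacetyl group, and the one ring double bond as drawn is C2-C9.

B: So C5 and C8 flank the unlabelled carbon. Does that carbon change?

A: It keeps both its hydrogens and both its ring bonds.

B: What happens to the two carbons that give up a hydrogen?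

A: Each of C5 and C8 keeps one hydrogen and takes on a double bond in the ring. C8-C2 rises to a double bond, C9-C5 rises to a double bond, and C2-C9 drops to a single bond.

B: So the double bond at C9 moves from C2 over to C5?

A: As drawn, yes, and C9 still carries the trifluoroacetyl group. The product ring has two double bonds, C8-C2 and C9-C5, joined by C2-C9: a cyclopentadiene with the acyl group on C9. The second product is dihydrogen, made from H8 and H5.

B: And the carbonyl group?

A: Its carbon-oxygen bond and the trifluoromethyl group stand as drawn on both sides of the arrow. All six bond changes belong to the same step.

B: How high is the saddle point of this step?

A: Energies are electronic, at B3LYP-D3(BJ)/def2-SVP; the barrier is counted from the minimum at the reactant end of the path; each number in a solvent rests on single points at the gas-phase geometries and is set against the gas phase; 0.5 kcal/mol or less counts as about the same. The calculation finds a barrier of 61.5 kcal/mol in the gas phase for the loss of H8 and H5 from the ring.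

B: Acetonitrile lowers the barrier by 0.2 kcal/mol in the conductor-like model and leaves it unchanged to the tenth of a kcal/mol in SMD: both count as about the same as in the gas phase.

A: Toluene lowers the barrier by 0.1 kcal/mol in the conductor-like model and raises it by 0.2 kcal/mol in SMD: both count as about the same as in the gas phase.

B: Between the two solvents in the conductor-like model the barrier differs by 0.1 kcal/mol, which counts as about the same.

A: Charges are IAO charges.

B: The named atoms are the ring carbons C9, C2, C8 and C5 and the hydrogens H8 and H5, and the bonds that change at them are H8-H5, H8-C8, C5-H5, C8-C2, C9-C5 and C2-C9.

A: The named atoms bear 0.36 e less charge, whatever its sign, at the transition state than at the reactant end of the path.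

B: In every 100 steps computed alike whose named atoms bear over 0.10 e less charge, signs aside, at the transition state, acetonitrile in the conductor-like model lowers the barrier in 31, raises it in 33 and leaves it about the same in 36: this step belongs to the 36 with about the same barrier; in SMD acetonitrile leaves this step's barrier about the same.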